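`COC(=O)[c:7]1nc[cH:2][n:3][n:6]1.CO[C:4]#[CH:5]`

The ester group sits on C7 of the ring and the methoxy group on C4 of the alkyne in the reaction as drawn, `COC(=O)[c:7]1nc[cH:2][n:3][n:6]1.CO[C:4]#[CH:5]>>COC(=O)[c:7]1nc[cH:2][cH:5][c:4]1OC.[N:3]#[N:6]`. The step drawn here, read from left to right, is a Diels-Alder reaction of a triazine or pyridazine with an alkyne in which dinitrogen leaves in the same kinetic step. From the saddle point the path followed at this level leads down to the aromatic ring and dinitrogen and passes the bicyclic adduct's geometry without stopping at a minimum.

The left side holds two molecules. The first, `COC(=O)[c:7]1nc[cH:2][n:3][n:6]1`, is a triazine carrying a methyl ester: a six-membered ring of three carbons and three nitrogens. In that ring, C7 stands between N6 and the unlabelled ring nitrogen, N3 and N6 are bonded to each other, and C2 carries one hydrogen and is bonded to N3. The second, `[CH:5]#[C:4]OC`, is methoxyacetylene, a terminal alkyne in which C4 carries the oxygen and C5 carries one hydrogen. The right side also holds two molecules. The first, `COC(=O)[c:7]1nc[cH:2][cH:5][c:4]1OC`, is a pyridine, with one nitrogen and five carbons in its ring, and its ester and methoxy groups stand on neighbouring ring atoms. The second, `[N:3]#[N:6]`, is dinitrogen, made of N3 and N6 joined by a triple bond. New on the product side are C7-C4 and C2-C5. Gone are C7-N6 and N3-C2. The triple bond C4-C5 of the alkyne has become a bond of the pyridine ring.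

The comparison is of electronic energies in the gas phase; the geometries come from B3LYP-D3(BJ)/def2-SVP and stay the same at both levels; a reaction energy is the difference between the separate, relaxed molecules of the two sides. This step's reaction energy reads -109.2 kcal/mol at M06-2X/def2-TZVP and -110.7 kcal/mol at ωB97M-V/def2-TZVP; that is a shift of -1.5 kcal/mol. Within the class, over 296 counted steps, the median shift is -1.4 kcal/mol, with eight of ten between -1.8 kcal/mol and -0.9 kcal/mol; this step is among those counted and lies inside that span. On a further step of the class, take 1.4 kcal/mol off the value at M06-2X/def2-TZVP, and the result estimates that step's reaction energy at ωB97M-V/def2-TZVP, allowing 0.5 kcal/mol (how far that span reaches from its median); what the margin covers is the shift's spread among the counted steps, not the error of either level. On this step: -109.2 kcal/mol less 1.4 kcal/mol gives -110.6 kcal/mol, against -110.7 kcal/mol at ωB97M-V/def2-TZVP, 0.1 kcal/mol away, inside the margin; without the median shift the two values lie 1.5 kcal/mol apart.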